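Which bonds change when this allylic amine oxide rearranges, and what can I carry from its numbers to a further step?

Let us begin with the drawing, with the reacting atoms labelled: `CC(C)[C:7](=[CH2:6])[CH2:3][N+:1](C)(C)[O-:5]>>CC(C)[C:7]([CH2:6][O:5][N:1](C)C)=[CH2:3]`.

As drawn, from left to right, this step is a [2,3]-Meisenheimer rearrangement of an allylic amine oxide.

Take the left side atom by atom. The reactant is one molecule with two formal charges in it. N1 bears the positive charge and two methyl groups, and O5, bonded to N1, bears the negative charge. C3, C7 and C6 make up the allyl unit, with N1 attached at the C3 end. C3 is a methylene carbon. C7, the middle carbon, bears an isopropyl group and is double-bonded to C6, a bare methylene end.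

Now the right side. The product is again one molecule, an ether of a hydroxylamine, and it carries no formal charge. Comparing the two drawings tells you which bonds must differ. C6-O5 is the new bond: the oxygen is now attached to the methylene end that held the double bond on the left. C3-N1 breaks, and N1 now reaches the carbon skeleton through O5 alone. C6-C7 drops to a single bond. C7-C3 rises to a double bond, with C3 as the new methylene end of the alkene.

Energies, geometries and harmonic frequencies alike come from B3LYP-D3(BJ)/def2-SVP, gas phase; the class is one in which one molecule becomes another; for both reaction energies the reactant side's energy is taken off the product side's: a difference between the reactant and the product, each at its lowest located minimum.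

This step has an electronic reaction energy of -14.7 kcal/mol; with zero-point energy it stands at -15.5 kcal/mol: a correction of -0.8 kcal/mol.

Zero-point energy is what vibrations hold even at absolute zero, and the correction is its change from the reactant side to the product side; as many molecules leave as entered, and what changes is how stiff the vibrations are.

Taking every class together, over 17,607 computed steps in which one molecule becomes another, none larger than 26 non-hydrogen atoms, the corrections have 0.0 kcal/mol as their median, and four in five of them lie from -0.9 kcal/mol to +1.9 kcal/mol; so the rule by the count of molecules reads, for a step of no known class: its electronic reaction energy unchanged, with 1.9 kcal/mol as the margin.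

Narrowed to this class (91 counted steps) the median correction is -0.6 kcal/mol and four in five fall between -1.0 kcal/mol and -0.1 kcal/mol; this step's own correction lies inside that range.

For a further step of the class: take 0.6 kcal/mol off its electronic reaction energy to obtain the one with zero-point energy; margin 0.5 kcal/mol (how far that range reaches from its median: at least four in five of the counted steps stay within that margin); neither margin says how accurate a reaction energy is at this level: each measures the spread of the correction; a class whose margin is over half of its median (0.5 kcal/mol on 0.6 kcal/mol) settles the correction's sign in four cases of five and leaves its size between -1.0 kcal/mol and -0.1 kcal/mol: the sign carries over, the amount does not.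

Worked on this step, the rule by the count of molecules keeps -14.7 kcal/mol; the calculation has -15.5 kcal/mol; the two lie 0.8 kcal/mol apart, inside the count's margin of 1.9 kcal/mol.

The class's rule yields -14.7 kcal/mol less 0.6 kcal/mol, that is -15.3 kcal/mol, and leaves 0.2 kcal/mol to the computed -15.5 kcal/mol: inside the class's margin of 0.5 kcal/mol; here the class's rule comes nearer.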